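What has to happen to the bonds in `Fc1cccc(C[S:8][O:7][CH2:4][C:2]#[CH:9])c1>>Fc1cccc(C[S@:8]([CH:9]=[C:2]=[CH2:4])=[O:7])c1`?

C9-S8 has to form and C4-O7 has to break. As drawn, from left to right, this step is a [2,3]-sigmatropic rearrangement of a propargylic sulfenate to an allenyl sulfoxide. Start with the left side. The reactant is a sulfenate ester: S8 has two neighbours, O7 and the methylene carbon of a benzyl group whose ring carries fluorine meta to that methylene. O7 links S8 to C4, a methylene carbon with two hydrogens. C4 is bonded to C2, and C2 is joined by a triple bond to C9, the alkyne end, which has one hydrogen. S8, O7, C4, C2 and C9 make an open chain of five atoms, and C9-S8 joins its two ends. On the right side stands the allenyl sulfoxide. S8 carries three groups, the benzyl group, O7 and C9, and it is drawn with one definite configuration. O7 is bonded to S8 alone, and O7-S8 rises to a double bond. C9, with its hydrogen, is doubly bonded to C2. C2-C4 rises to a double bond, and C4 is a methylene end. C2 stands between two double bonds and has no hydrogen.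

By reaction energy is meant the difference between the reactant and the product, each at its lowest located minimum; the geometries come from B3LYP-D3(BJ)/def2-SVP and stay the same at both levels; the comparison is of electronic energies in the gas phase. At M06-2X/def2-TZVP this step's reaction energy is -1.9 kcal/mol; at ωB97M-V/def2-TZVP it is -4.5 kcal/mol; that is a shift of -2.6 kcal/mol. Within the class, over 138 counted steps, the same change of level shifts the reaction energy by -2.6 kcal/mol in the median, by -3.4 kcal/mol to -1.9 kcal/mol in eight of ten; this step, one of those counted, lies inside that span. Given a further step of the class, the estimate of the reaction energy at ωB97M-V/def2-TZVP is the value at M06-2X/def2-TZVP less 2.6 kcal/mol, with a margin of 0.8 kcal/mol, as far as that span reaches from the median; such a margin covers the move from one level to the other and says nothing of the error left at the second. Worked on this step, -1.9 kcal/mol less 2.6 kcal/mol makes -4.5 kcal/mol: the value at ωB97M-V/def2-TZVP, to the tenth; taken over unchanged, the value at M06-2X/def2-TZVP would lie 2.6 kcal/mol from the one at ωB97M-V/def2-TZVP.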